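`C[C:4](=[O:5])[N:6](C(F)F)[Si:3](C)(C)C>>C/[C:4]([O:5][Si:3](C)(C)C)=[N:6]\C(F)F`

`C[C:4](=[O:5])[N:6](C1OCCO1)[Si:3](C)(C)C>>C/[C:4]([O:5][Si:3](C)(C)C)=[N:6]\C1OCCO1`

The two reactions shown share their class: either one, taken from left to right as drawn, is a 1,3-shift of a silyl group from nitrogen to oxygen.

Both reactions share a trimethylsilyl group, with its silicon atom Si3, and an acetyl unit, with its carbon C4 and its oxygen O5, joined to N6. On the left-hand side of the difluoromethyl member and of the 1,3-dioxolan-2-yl member stands a silylated amide, with the silicon on nitrogen. On the right-hand side of each stands a silyl imidate, with the silicon on oxygen. The right-hand side has a bond that the left-hand side lacks: Si3-O5 forms. Si3-N6 breaks. N6-C4 rises to a double bond, and C4-O5 drops to a single bond. These changes are the same in both members. The one group that is changed is the substituent on N6. In the difluoromethyl member it is a carbon bearing two fluorine atoms and one hydrogen. In the 1,3-dioxolan-2-yl member it is a saturated ring of five atoms, three carbons and two oxygens, attached through the carbon between the two oxygens. On both sides of each reaction this group is attached directly to N6, an atom whose bonds change. The fluorine atoms of the one group and the ring oxygens of the other lie two bonds from N6.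

A reaction energy is, for both members, the difference between the reactant and the product, each at its lowest located minimum, left-hand side subtracted from right-hand side; the level B3LYP-D3(BJ)/def2-SVP and electronic energy are common to the four reaction energies; the four numbers rest on the structures optimised in the gas phase; which member has the lower, that is the more negative, reaction energy is said only for differences above 1.0 kcal/mol. For the reaction energy in the gas phase the calculation returns 3.5 kcal/mol for the difluoromethyl member and 4.2 kcal/mol for the 1,3-dioxolan-2-yl member, 0.7 kcal/mol from each other: no lower member is named. In a conductor-like polarizable continuum model of acetonitrile the reaction energy of the difluoromethyl member is 4.7 kcal/mol and that of the 1,3-dioxolan-2-yl member 5.8 kcal/mol: the difluoromethyl member is lower in reaction energy by 1.1 kcal/mol. The difference, the 1,3-dioxolan-2-yl member's reaction energy less the difluoromethyl member's, is itself a reaction energy: that of a formal exchange, the 1,3-dioxolan-2-yl member's reaction run forwards and the difluoromethyl member's run backwards. Between the gas phase and the conductor-like model of acetonitrile the shifts in reaction energy are +1.2 kcal/mol for the difluoromethyl member, +1.6 kcal/mol for the 1,3-dioxolan-2-yl member; the difference between the two changes by 0.4 kcal/mol, from +0.7 kcal/mol to +1.1 kcal/mol. In this class, where 216 pairs of 160 reactions are counted, signs aside, the median is 2.0 kcal/mol for a reaction energy's shift and 0.4 kcal/mol for a difference's change, and 0.6 kcal/mol bounds the change in eight pairs out of ten; 95 pairs can be ranked in the gas phase, and in the conductor-like model of acetonitrile the ranking is unchanged in 68, reversed in none and lost, as too close, in 27; the pairs counted for the class include this pair. Given a further pair from this class, the difference in the gas phase is kept as the estimate in the conductor-like model of acetonitrile, with 0.6 kcal/mol either way covering eight cases out of ten; the ranking is kept in 68 of 95 ranked pairs; for a single reaction energy the median shift is 2.0 kcal/mol: at least twice a difference's 0.4 kcal/mol; the 0.6 kcal/mol reflects how the differences scatter, not how accurate the continuum model is. The rule, applied to this pair, misses by 0.4 kcal/mol, within the 0.6 kcal/mol allowed; and a ranking is possible in the conductor-like model of acetonitrile (the difluoromethyl member lower) but not in the gas phase.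

How often such an estimate holds was counted on some computed cases of the class; for further cases it may hold less often.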